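Look at the groups on the reacting atoms in this drawing: `C[C:10](Cl)=[CH2:8].N#Cc1cccc([C:4](=[O:7])[O:2][OH:1])c1>>C[C@:10]1(Cl)[CH2:8][O:1]1.N#Cc1cccc([C:4]([OH:7])=[O:2])c1`. As drawn, from left to right, this step is an epoxidation of an alkene by a peracid (the Prilezhaev reaction). C10, one end of the double bond, carries a chlorine and a methyl group. C8, the other end, is a methylene with two hydrogens. The peracid is a benzene ring with a cyano group and, meta to it, the carbon C4. C4 is double-bonded to O7 and single-bonded to O2. O2 is joined to O1, and O1 carries H1. The product side also holds two molecules. One is an epoxide with a three-membered ring. Its ring atoms are C8, C10 and O1. C10 there has four different neighbours: the chlorine, the methyl group, O1 and C8, and the drawing gives this carbon one fixed handedness. The other product is a carboxylic acid, with O2 as its carbonyl oxygen and O7 as its hydroxyl oxygen, which carries H1. Between the two sides, C8-O1 and C10-O1 form, and H1-O7 forms in the same step. O1-O2 breaks and O1-H1 breaks. O1 passes from the peracid to the two carbons of the alkene, and H1 passes from O1 to O7. C8-C10 drops to a single bond. O2-C4 rises to a double bond, and C4-O7 drops to a single bond. Both levels are run on one set of geometries, from B3LYP-D3(BJ)/def2-SVP; electronic energies in the gas phase are used throughout; a reaction energy is the difference between the separate, relaxed molecules of the two sides. This step's reaction energy reads -54.5 kcal/mol at M06-2X/def2-TZVP and -51.7 kcal/mol at ωB97M-V/def2-TZVP: the reaction energy shifts by +2.8 kcal/mol. Over 503 counted steps of this class, the same change of level shifts the reaction energy by +3.1 kcal/mol in the median, by +2.5 kcal/mol to +3.8 kcal/mol in eight of ten; among those counted, this step lies inside that span. As to a further step of the class, add 3.1 kcal/mol to its reaction energy at M06-2X/def2-TZVP to estimate the one at ωB97M-V/def2-TZVP, allowing 0.7 kcal/mol, as far as that span reaches from the median; what the margin covers is the shift's spread among the counted steps, not the error of either level. On this step: -54.5 kcal/mol plus 3.1 kcal/mol gives -51.4 kcal/mol; the calculation at ωB97M-V/def2-TZVP has -51.7 kcal/mol; the difference, 0.3 kcal/mol, is inside the margin.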